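Which bonds change in the step `[CH3:5][OH:1].c1cncc([C:6](C2CC2)=[O:8])c1>>[CH2:5]=[O:1].c1cncc([C@@H:6](C2CC2)[OH:8])c1`, and how high is its barrier? C5 is the carbon of methanol: it carries O1 and three hydrogens, H5 among them, and O1 carries H1. C6 is the carbonyl carbon of a ketone, double-bonded to O8. On one side it bears a cyclopropyl ring, on the other a pyridine ring, whose point of attachment has one ring carbon between it and the ring nitrogen. The step drawn here, read from left to right, is an uncatalysed transfer of two hydrogens from an alcohol to a carbonyl group. Carbon C5 gives up H5 to carbon C6: H5-C5 breaks and H5-C6 forms. Oxygen O1 gives up H1 to oxygen O8: O1-H1 breaks and H1-O8 forms. C5-O1 rises to a double bond, and C6-O8 drops to a single bond. The products are formaldehyde, with two hydrogens left on C5, and a secondary alcohol whose carbon C6 is drawn as a stereocentre. Both barriers count from the separated molecules, at B3LYP-D3(BJ)/def2-SVP in the gas phase, with geometries and harmonic frequencies of that level; in this class two molecules meet at the saddle point. Zero-point energy is what a molecule's vibrations keep at absolute zero; a barrier takes in its change from starting point to saddle point. A correction of -2.8 kcal/mol leads from this step's barrier of 25.4 kcal/mol in electronic energy to 22.6 kcal/mol with zero-point energy. Counted over 131 of the class's steps, the correction has a median of -2.4 kcal/mol; the middle four fifths reach from -2.9 kcal/mol to -2.0 kcal/mol; the step told here lies inside that range. With only the electronic barrier of a further step in hand: take off 2.4 kcal/mol, keep 0.5 kcal/mol as margin; at least four of five counted steps lay inside. Here: 23.0 kcal/mol with the median correction, 22.6 kcal/mol by the calculation: 0.4 kcal/mol apart, inside the margin. With the geometries unchanged, a better level, ωB97M-V/def2-TZVP, gives this step an electronic barrier of 34.2 kcal/mol.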